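`c12c(-c3c(cccc3)C)nc(N3C[C@H:3](C)[N:5]([C:1]([CH3:6])=[O:2])[C@H:4](C3)C)nc2OCCCN(C1=O)Cc1cc(cc(c1)C(F)(F)F)C(F)(F)F`

Okay, neighbours first: C1 carries O2 and the methyl carbon C6, while N5 sits in a piperazine ring between C3 and C4, each of which bears its own methyl group.

`c12c(-c3c(cccc3)C)nc(N3C[C@H:3](C)[N:5]([C:1]([CH3:6])=[O:2])[C@H:4](C3)C)nc2OCCCN(C1=O)Cc1cc(cc(c1)C(F)(F)F)C(F)(F)F`

The moving part is C1-N5, the link from the acetyl group to that ring nitrogen. The motion is a rotation around the carbon-nitrogen bond in a tertiary amide. Start and end are drawn alike, with every bond intact. A neural network potential named OrbMol v2 provided both energies and geometries.

The forecast came first, made with the kind of step, the drawing and a short note on the start in hand, and no number. The forecaster mistook the two methyls on the ring, which are trans, for cis, and so reasoned that both lay axial in the starting minimum, keeping clear of the acetyl plane; the motion was taken to swap C4 and C3 across the carbonyl. Misread as cis, the ring looked almost mirror-symmetric, which the trans ring is not, so the forecaster took the end to lie about level with the start, with only the distant heteroaryl group telling them apart. For the barrier the forecaster began from a plain tertiary amide in the gas phase, then trimmed that figure, since C6 pressed against whichever ring carbon lay on its side and twisting relieved some of that strain. The other ring nitrogen, tied to the electron-poor heteroaryl, was judged to pull weakly through the sigma framework and to matter little. At the saddle point the forecaster pictured N5 going pyramidal, its lone pair roughly perpendicular to the carbonyl plane (a mistake, since in a fully twisted amide it lies roughly in that plane) and probably anti to O2 on the lower path. Lost resonance was taken to stretch the axis, and crowding to add a little more.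

Now the calculation, geometry first. At the start C4 stands on the side of O2, and at the end C3 does. The torsion O2-C1-N5-C3 runs from about -160° through 77° at the saddle to about 5°. At the saddle point the dihedral angle O2-C1-N5-C4 comes to -61°; it is about -10° at the start and about 150° at the end. At the transition state C4 and C3 straddle the carbonyl plane and lean toward O2. C1-N5 moves from 1.37 Å at the start to 1.43 Å in the transition state and to 1.38 Å at the end. On the axis at the transition state the forecaster offered 1.46 Å, which is 0.03 Å too long. At the transition state the angle sum at N5 comes to about 345°; it is 354° at the start and 350° at the end. C1-O2 passes from 1.23 Å through 1.20 Å in the transition structure to 1.22 Å. At the start C1-C6 is 1.51 Å, at the saddle point 1.50 Å, at the end 1.51 Å.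

Then the energies. Gas-phase electronic energy is meant, counted from the starting minimum. The turn costs a barrier of 16.8 kcal/mol. The path began from a single initial conformer. The guess for the barrier, 14.5 kcal/mol, proved 2.3 kcal/mol too low. Only one of the two paths over the top was computed. End minus start comes to -0.5 kcal/mol, and the two count as level. OrbMol v2 mimics ωB97M-V in def2-TZVPD.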